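In the reaction `N#[C:6][C:2](=[O:3])[C:4](N)=O>>[O+:3]#[C-:2].N#[C:6][C:4](N)=O`, the ketone carbon C2 bears O3 by a double bond and stands between two carbons: C6, the carbon of a cyano group, and C4, the carbonyl carbon of a primary amide group. Sorted by what happens to the bonds, this step stands with steps that start from one molecule, from two public data sets, recomputed alike, in which likewise a carbon-carbon bond forms, two carbon-carbon bonds break and a carbon-oxygen double bond becomes a triple bond. Of a structure only the changing bonds, and which of them have an atom in common, decide on membership; 10 non-hydrogen atoms is the largest member's size. The reactant `N#[C:6][C:2](=[O:3])[C:4](N)=O` is one open-chain molecule with three carbons in a row, and none of these three carries a hydrogen. C6 has its triple bond to nitrogen as its other link; C4 has its carbonyl oxygen and its amino group. Two products arise from this one molecule: carbon monoxide, `[C-:2]#[O+:3]`, and `N#[C:6][C:4](N)=O`. C4-C2 breaks and C2-C6 breaks, which frees C2 from both of its carbon neighbours, with O3 as its one remaining partner. C2-O3 rises to a triple bond, drawn with a formal negative charge on C2 and a formal positive charge on O3. C4-C6 forms as the new carbon-carbon bond, and the cyano group now stands directly on the amide carbonyl carbon. At the saddle point C2, C4 and C6 form a three-membered ring, with O3 outside it. On geometries from B3LYP-D3(BJ)/def2-SVP throughout: electronic energies in the gas phase, with barriers from the minimum at the reactant end of the path. From B3LYP-D3(BJ)/def2-SVP to ωB97M-V/def2-TZVP this step's barrier goes from 67.9 kcal/mol to 65.0 kcal/mol: by -2.9 kcal/mol. For that change the class's median is +1.0 kcal/mol over 37 steps computed alike; eight of ten lie between -2.5 kcal/mol and +5.0 kcal/mol; this step lies under the lower end of that span. Here the allowance outweighs the class's median move, +1.0 kcal/mol; take the barrier at B3LYP-D3(BJ)/def2-SVP of a next step computed alike and add the median of its class; the barrier at ωB97M-V/def2-TZVP should lie within 4.0 kcal/mol of that: of the steps counted, eight of ten or more bear that out. This step itself: 67.9 kcal/mol at B3LYP-D3(BJ)/def2-SVP against 65.0 kcal/mol at ωB97M-V/def2-TZVP, 2.9 kcal/mol apart; with the median added 68.9 kcal/mol, 3.9 kcal/mol apart: within the allowance; for this one step adding the median widens the miss; the allowance is the greater distance from the median to an end of the span, so a step past the end nearer the median may still lie within it. This step belongs to the 37 steps counted.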